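Looking at `C[C:6]1=[C:7](Br)[C@H:8]2[O:11][C:2](=O)[C@:3]1(F)[CH:1]=[CH:5]2>>O=[C:2]=[O:11].C[c:6]1[c:3](F)[cH:1][cH:5][cH:8][c:7]1Br`, what happens to C3-C2 and C8-O11, and which bonds have to be made?

The step drawn here, read from left to right, is a retro-Diels-Alder loss of carbon dioxide from the bicyclic adduct of a 2-pyrone and an alkyne. C3-C2 and C8-O11 are the two bonds that have to be broken, and no bond has to be made between atoms that start apart. The reactant has C3 and C8 as bridgeheads, linked by three bridges of two atoms each: C1 and C5, joined by a double bond; C6 and C7, also joined by a double bond; and C2 with O11. C3 carries fluorine and C8 carries a hydrogen, while C6 bears a methyl group and C7 bears bromine. C2 has a carbonyl oxygen and stands between C3 and O11, so the two bonds to be broken lie at the two ends of one bridge. That bridge leaves as carbon dioxide, in which O11-C2 rises to a double bond. The six carbons C3, C1, C5, C8, C7 and C6 already form a six-membered ring in the reactant, and in the other product this ring is a benzene ring.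

Every structure stays as optimised in the gas phase; a solvent model changes the energy alone; a barrier is counted from the reactant at its lowest located minimum; barriers are told in electronic energy, at B3LYP-D3(BJ)/def2-SVP. From the gas phase to a conductor-like polarizable continuum model of acetonitrile this step's barrier goes from 14.2 kcal/mol to 13.1 kcal/mol: the change of medium shifts the barrier by -1.1 kcal/mol. Among the steps counted for the class, 367 in all, the barrier shifts by a median of -1.0 kcal/mol, in eight of ten steps by -1.8 kcal/mol to -0.2 kcal/mol; this step belongs to those counted and lies within that span. When a further step of the class is taken up, the barrier in the gas phase less 1.0 kcal/mol serves as the estimate of the one in the conductor-like model of acetonitrile; the margin on that is 0.8 kcal/mol, the farthest that the span runs from its median; the margin tells how well the one medium's barrier can stand in for the other's, nothing on the continuum model's accuracy; the margin of this class is larger than half of its median shift (0.8 kcal/mol against 1.0 kcal/mol): in eight of ten counted steps the barrier shifts the same way, by -1.8 kcal/mol at one end and -0.2 kcal/mol at the other. Worked through for this step, 14.2 kcal/mol less 1.0 kcal/mol equals 13.2 kcal/mol; the barrier computed in the conductor-like model of acetonitrile is 13.1 kcal/mol, and that leaves 0.1 kcal/mol, inside the margin; without the 1.0 kcal/mol of the rule the gap is 1.1 kcal/mol.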